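Problem. Take the step `[H]/N=[C:1](/C)[NH:2][C:5](=C)[O:8]C>>[H]/N=[C:1](/C)[O:8]C.C=[C:5]=[NH:2]`. How high is the barrier above the reactant, and which of N2-C1 and C1-O8 is further along at the transition state? Give the answer in the following convention. The RGD1 data set reports no path followed from this saddle point at a DFT level; it assigned the saddle point to this reaction with a trained classifier. The saddle point and the energies are the set's: electronic energies at B3LYP-D3/TZVP in the gas phase, each side as the set optimised it, each molecule on its own. Ours, at B3LYP-D3(BJ)/def2-SVP on the set's geometries, are the bond orders (Wiberg, IAO basis) and the IAO charges.

I read the reactant as drawn. C1 is the amidine carbon. It carries an imine nitrogen, a methyl group and N2. N2 is bonded to C5. C5 carries a terminal methylene group and the methoxy oxygen O8.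

Now the products. In one, C1 holds O8 and its methyl group. In the other, N2 and C5 sit in a cumulated chain of three heavy atoms. I commit to the bond list. C1-O8 forms. N2-C1 breaks. C5-O8 breaks. N2-C5 rises to a double bond.

What kind of transition state is this? The reacting atoms C1, N2, C5 and O8 form a ring of four atoms. The methoxy group changes its carbon partner within that ring.

How do the three bonds look at the saddle point? The optimised structure has lengths of 1.67 Å for C1-O8 and 2.17 Å for N2-C1 and 1.54 Å for C5-O8 at the transition state.

How far has each of the two bonds at C1 come? In bond-order terms, N2-C1 has made 78% of its change in bond order, and C1-O8 has made 55% of its change in bond order. That answers the second part: at the transition state, C1-O8 is less advanced than N2-C1.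

How high is the climb? The calculation gives a barrier of 70.6 kcal/mol above the reactant.

What does the step cost overall? I note a reaction energy of 21.0 kcal/mol.

And the way back? It comes with a 49.6 kcal/mol reverse barrier above the separate products.

Answer: a barrier of 70.6 kcal/mol above the reactant at B3LYP-D3/TZVP; N2-C1 further along than C1-O8 at the transition state.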